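How does this ring give up two of its hydrogens as dihydrogen, and how high is the way there?

Let us begin with what the drawing of `C1COC([C:9]2=[CH:7][CH2:5]C[CH2:6]2)O1` tells you, before any energy comes into it. The carbon ring has five atoms. Going round it you meet C9, C7, C5, a methylene carbon that carries no label, and C6, which closes back onto C9. C9 holds the only substituent on the ring, a dioxolane group, bound through its carbon between the two oxygens. C9 also holds the double bond of the ring, which runs to C7, and C7 carries one hydrogen. The two hydrogens that react sit on either side of that double bond: H5 stands on C5, the neighbour of C7, and H6 stands on C6, the neighbour of C9. Each of C5 and C6 keeps one further hydrogen.

Now put the product `[CH:5]1=[CH:7][C:9](C2OCCO2)=[CH:6]C1` beside it, and read off what has to change. H6-H5 forms, and that pair leaves the ring as `[H][H]`. H6-C6 breaks, and C5-H5 breaks. Inside the ring, C6-C9 rises to a double bond, C7-C5 rises to a double bond, and C9-C7 drops to a single bond. The methylene carbon is drawn the same way on both sides, and so is the dioxolane group on C9.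

As drawn, from left to right, this step is a loss of dihydrogen from a five-membered ring (a 1,4-elimination across the ring).

What might one look for from the structures alone? The forecaster reasoned that no intermediate could form on such a path. It expected a single stage. The forecaster argued that the product would be only a conjugated diene. It thought that the driving force would be poor. The forecaster reasoned that two strong carbon-hydrogen bonds would break in concert, and it guessed a figure for the barrier. The forecaster judged that the new double bond at C6-C9 would carry the dioxolane group and be the more substituted one. It expected H6-C6 to change before H6-H5. The forecaster concluded that a step with so poor a driving force should have a late transition state, one that would resemble the diene and dihydrogen more than the reactant.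

Now to the path itself, walking from the reactant end. For everything that comes next, the level is B3LYP-D3(BJ)/def2-SVP in the gas phase and the energies are given in electronic energy, unless something else is named; a barrier is counted from the minimum at the reactant end of the path. The charges are IAO charges and the bond orders are of Wiberg's kind, in the IAO basis. The places to look at are the gap between H6 and H5 and the two bonds that tie these hydrogens to the ring. 8% into the stretch of the path in which the bonds change, the electronic energy at B3LYP-D3(BJ)/def2-SVP in the gas phase stands at 32.6 kcal/mol above the minimum at the reactant end of the path; H6-H5 is 1.50 Å long (bond order 0.06), H6-C6 is 1.23 Å long (0.84), C5-H5 is 1.24 Å long (0.84).

Keep those same three distances in view as we go on. Where along the path does the transition state lie? The transition state comes at 41% of the stretch of the path in which the bonds change. The blind forecast that the transition state would be late does not hold: judged by how far the bond changes have come, the transition state is central.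

How high is that point? Its height comes out as a 61.4 kcal/mol barrier in electronic energy above the minimum at the reactant end of the path at B3LYP-D3(BJ)/def2-SVP in the gas phase. Beside it stands a 65.0 kcal/mol barrier in electronic energy above the minimum at the reactant end of the path at ωB97M-V/def2-TZVP//B3LYP-D3(BJ)/def2-SVP in the gas phase. The blind forecast of 65.0 kcal/mol for the barrier in electronic energy above the minimum at the reactant end of the path at B3LYP-D3(BJ)/def2-SVP in the gas phase came out 3.6 kcal/mol too high.

How many stages does the path have between its two ends? The blind forecast that the path would run in one stage holds: the path has a single stage.

Next take the two bonds from the ring to the departing hydrogens, one on each side of the ring. Do they part in turn, or as a pair? Along the path C5-H5 and H6-C6 change together. At the transition state, C5-H5 and H6-C6 are about equally far along. As to timing, the blind forecast that H6-C6 would change before H6-H5 along the path has the numbers leaning in its favour: they put H6-C6 ahead in bond order, though not by enough on every measure for a firm call.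

One more place is worth your attention, a little beyond the transition state. Read the same three bonds there, and set them beside the ones you saw on the way up. 50% into the stretch of the path in which the bonds change, the electronic energy at B3LYP-D3(BJ)/def2-SVP in the gas phase stands at 60.3 kcal/mol above the minimum at the reactant end of the path; H6-H5 is 0.90 Å long (bond order 0.63), H6-C6 is 1.67 Å long (0.28), C5-H5 is 1.68 Å long (0.27). At 50% of that stretch the path is not yet at its end: the energy there lies 28.0 kcal/mol above the minimum at the product end of the path. The calculation finds a 32.3 kcal/mol reaction energy in electronic energy between the minima at the two ends of the path at B3LYP-D3(BJ)/def2-SVP in the gas phase.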